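Which bonds between the labelled atoms have to be made and broken in `C[CH:9]([O:1]O)[CH2:3][C:4](=O)O>>C[CH:9]=[CH2:3].O=[C:4](O)[O:1]O`? In this step a carbon-oxygen bond forms, a carbon-carbon bond breaks, a carbon-oxygen bond breaks and a carbon-carbon single bond becomes a double bond; the steps of its class, steps that start from one molecule, taken from two public data sets and computed anew, all share this pattern of bonds between the same elements. Of a structure only the changing bonds, and which of them have an atom in common, decide on membership; 10 non-hydrogen atoms is the largest member's size.

Now put the labels on those changes. You start from one molecule, `C[CH:9]([CH2:3][C:4](=O)O)[O:1]O`, an acid with a chain of four carbons. What sits at C9? A methyl group, one hydrogen and O1, and O1 carries the outer oxygen of a hydroperoxy group. C9 is joined to C3, a methylene carbon, and C3 is joined to C4, the carbon of the carboxylic acid group, which bears a carbonyl oxygen and a hydroxyl group. Where does O1 end up? On C4: C9-O1 breaks and C4-O1 forms. C3-C4 breaks as well, and the carbon chain comes apart between the methylene carbon and the acid carbon. C9-C3 rises to a double bond. At the saddle point the reacting atoms C9, C3, C4 and O1 form a ring of four atoms. And what comes out? Two molecules: propene, `C=CC`, and `O=[C:4](O)[O:1]O`, in which C4 now holds the hydroperoxy group through O1, beside its carbonyl oxygen and its hydroxyl group.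

Electronic energies in the gas phase, barriers from the minimum at the reactant end of the path; both levels on geometries from B3LYP-D3(BJ)/def2-SVP. Between B3LYP/def2-SVP and B3LYP-D3(BJ)/def2-SVP this step's barrier moves by -0.4 kcal/mol: from 59.5 kcal/mol to 59.1 kcal/mol. Its class, 343 steps computed alike, has a median of -0.1 kcal/mol for that change, with eight of ten from -0.8 kcal/mol to +0.4 kcal/mol: this step lies inside that span. The class's median move is small, -0.1 kcal/mol, so it is the allowance that counts; the barrier at B3LYP-D3(BJ)/def2-SVP of a next step computed alike is estimated by its barrier at B3LYP/def2-SVP with the class's median added, give or take 0.7 kcal/mol: of the steps counted, eight of ten or more bear that out. Left as it stands, this step's 59.5 kcal/mol at B3LYP/def2-SVP lies 0.4 kcal/mol from its barrier at B3LYP-D3(BJ)/def2-SVP; the sum with the median, 59.4 kcal/mol, is 0.3 kcal/mol off, within the allowance. This step is itself among the 343 steps counted.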